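`C/[N:5]=[CH:6]/[CH:4]=[N+:3]=[N-:7]>>C[n:5]1[cH:6][cH:4][n:3][n:7]1`

`COC(=O)O[C:4](/[CH:6]=[N:5]/C)=[N+:3]=[N-:7]>>COC(=O)O[c:4]1[cH:6][n:5](C)[n:7][n:3]1`

One class holds both reactions shown: taken from left to right as drawn, either one is a ring closure of an alpha-diazoimine to a 1,2,3-triazole.

The hydrogen member and the methoxycarbonyloxy member share one reacting chain on the left-hand side: the imine nitrogen N5 carries a methyl group and a double bond to C6, C6 is singly bonded to C4, and C4 bears a diazo unit that runs through N3 to the terminal N7. This diazo unit has a formal positive charge on N3 and a formal negative charge on N7. On the right-hand side of each reaction stands a five-membered ring of N5, C6, C4, N3 and N7, free of formal charges. The right-hand side has one bond that the left-hand side lacks: N5-N7, which closes the ring. No bond between two atoms is gone. In a drawing of the ring with alternating bonds, N5-C6 and C4-N3 drop to single bonds and C6-C4 rises to a double bond. The changed group sits on C4: the hydrogen member has a hydrogen atom there, and the methoxycarbonyloxy member has a methoxycarbonyloxy group attached through an oxygen atom. On both sides, the group therefore stands on an atom at one end of C6-C4, and two bonds separate that atom from each of N5 and N7.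

Both reaction energies are defined alike: the difference between the reactant and the product, each at its lowest located minimum, with the left-hand side subtracted; the structures of reactants and products were optimised once, at B3LYP-D3(BJ)/def2-SVP, and both levels use them; neither the kind of energy nor the medium changes: each number is an electronic reaction energy in the gas phase; which member has the lower, that is the more negative, reaction energy is said only for differences above 1.0 kcal/mol. At B3LYP-D3(BJ)/def2-SVP the reaction energy of the hydrogen member is -22.2 kcal/mol and that of the methoxycarbonyloxy member -31.0 kcal/mol: the methoxycarbonyloxy member is lower in reaction energy by 8.8 kcal/mol. Taken at B3LYP-D3(BJ)/def2-TZVP, the reaction energy is -19.9 kcal/mol in the hydrogen member's case and -28.2 kcal/mol in the methoxycarbonyloxy member's; the two differ by 8.3 kcal/mol, with the methoxycarbonyloxy member the lower. Run the methoxycarbonyloxy member's reaction forwards and the hydrogen member's backwards, on paper: the energy of that exchange is the methoxycarbonyloxy member's reaction energy less the hydrogen member's. From B3LYP-D3(BJ)/def2-SVP to B3LYP-D3(BJ)/def2-TZVP, +2.3 kcal/mol is the shift of the hydrogen member's reaction energy and +2.8 kcal/mol that of the methoxycarbonyloxy member's; the difference between the two changes by 0.5 kcal/mol, from -8.8 kcal/mol to -8.3 kcal/mol. Within the class (31 counted pairs from 31 reactions), a pair's difference changes by a median of 0.3 kcal/mol, against 2.3 kcal/mol for a reaction energy alone, both as sizes; in eight pairs out of ten the change is 0.8 kcal/mol or less; a lower member can be named at B3LYP-D3(BJ)/def2-SVP in 23 pairs: at B3LYP-D3(BJ)/def2-TZVP the same member is lower in 23, the other in none, and the call is too close in none; this pair is part of that count. If the pair is a new one of this class, the difference at B3LYP-D3(BJ)/def2-TZVP can be put equal to the one at B3LYP-D3(BJ)/def2-SVP, a rule that is off by 0.8 kcal/mol or less eight times out of ten; the lower member stays the lower in 23 of 23 pairs that can be ranked; the 0.3 kcal/mol of a difference compares with 2.3 kcal/mol for a reaction energy on its own: at least double; the counts compare one setting with the other and give no verdict on either level. Held against that rule, this pair's difference changes by 0.5 kcal/mol, within the rule's 0.8 kcal/mol; and the methoxycarbonyloxy member keeps the lower reaction energy from B3LYP-D3(BJ)/def2-SVP to B3LYP-D3(BJ)/def2-TZVP.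

How often such an estimate holds was counted on some computed cases of the class; for further cases it may hold less often.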